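A: Here is our molecule: `Cc1cc(C)cc(-n2nc[c:6]3c2ccc[c:4]3[NH:7][C:2]([c:3]2c(C)no[n:1]2)=[O:8])c1`.

B: Begin at the far end. A dimethylphenyl ring hangs from a ring nitrogen of an indazole.

A: Go on through the indazole. That nitrogen belongs to the pyrazole part, whose carbon C6 sits at the ring fusion. C6 is bonded to C4 on the benzene part, and C4 carries N7.

B: N7 is the amide nitrogen. It holds H7, the aryl carbon C4 and the carbonyl carbon C2. C2 bears O8 and runs on to C3.

A: C3 belongs to an oxadiazole ring, with a methyl group on the neighbouring ring carbon. N1 is the ring nitrogen bonded to C3.

B: What happens here is a rotation around the bond from carbon to nitrogen of an N-aryl amide.

A: The axis is C2-N7, with the indazole on the nitrogen side and the oxadiazole on the carbonyl side.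

B: OrbMol v2 (a neural network potential) supplied both geometries and energies.

A: The drawing leaves questions. Which group lies beside O8 at each end? Does the axis bond stretch on the way up? Does N7 keep its shape? What becomes of the contact between H7 and N1? Do the neighbouring bonds turn too? How high is the barrier, and where does the step finish?

B: Take the shape first. The side of O8 is held by C4 at the start and by H7 at the end.

A: The torsion angle O8-C2-N7-H7 moves from about 180° through 72° at the saddle to about 5°. The torsion angle O8-C2-N7-C4 reads -65° in the transition structure, against about 0° at the start and about -165° at the end.

B: At the saddle point both groups on N7 lean toward O8, one on each face of the carbonyl plane.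

A: C2-N7 goes from 1.36 Å through 1.43 Å in the transition state to 1.36 Å. C2-O8 is 1.21 Å at the start, 1.20 Å at the saddle point and 1.22 Å at the end.

B: The total of the bond angles around N7 goes from 360° at the start to about 345° at the saddle and to 359° at the end.

A: The contact H7···N1 goes from 2.3 Å at the start to 3.4 Å in the transition state and to 3.9 Å at the end.

B: C4-N7 turns as well on the way. The tilt about C4-N7, counted from flat, goes from about 0° at the start to about 20° at the transition state and to about 55° at the end. A turn about C2-C3 comes with the motion.

A: Just one of the two ways over the top was followed.

B: Now the energies. Where do they come from?

A: The potential imitates ωB97M-V in def2-TZVPD.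

B: And what do we count from?

A: Counting starts at the starting minimum, in gas-phase electronic energy, unless said otherwise.

B: The path passes over a saddle point 19.7 kcal/mol above the start in electronic energy.

A: The path began from one starting conformer.

B: The climb in free energy gives 18.1 kcal/mol as the free energy of activation at 298 K (Grimme's treatment of low modes).

A: The step ends 6.0 kcal/mol above its start in electronic energy, and the free energy of the step at 298 K comes to 4.7 kcal/mol.

B: That leaves 13.7 kcal/mol in electronic energy for the reverse step.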